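`Fc1ccc(/[CH:3]=[CH:2]/[CH2:5][B:6](Cl)Cl)cc1`

Take a single group on a single carbon: that is all that differs between today's two reactions. On C3 you have either a 4-fluorophenyl group or a trimethylsilyl group, and the rest of the molecule stays as it is. Here is the 4-fluorophenyl reaction, drawn with its labels: `Fc1ccc(/[CH:3]=[CH:2]/[CH2:5][B:6](Cl)Cl)cc1>>Fc1ccc([C@@H:3]([CH:2]=[CH2:5])[B:6](Cl)Cl)cc1`. Its trimethylsilyl partner starts from `C[Si](C)(C)/[CH:3]=[CH:2]/[CH2:5][B:6](Cl)Cl` and ends at `C[Si](C)(C)[C@H:3]([CH:2]=[CH2:5])[B:6](Cl)Cl`.

What moves? Read the drawing with me. In the reactant, B6 carries two chlorines and hangs on C5, C5 is joined to C2, and C2 is doubly bonded to C3. In the product, B6 sits on C3. So B6-C3 forms and B6-C5 breaks, in the same step. C5-C2 rises to a double bond, and C2-C3 drops to a single bond. The boron has walked from one end of the three-carbon unit to the other.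

Where does the changed group sit relative to all this? On C3, an atom that gains a bond: the new bond to boron ends right there. You now have three questions. How high is the barrier with each group? Which bond, B6-C3 or B6-C5, answers to the change at the transition state? And where does each reaction end, above or below its reactant?

How high, then? For the energies that come, energies are given in electronic energy at ωB97M-V/def2-TZVP//B3LYP-D3(BJ)/def2-SVP in the gas phase and a barrier is counted from the reactant at its lowest located minimum, unless something else is named. In the calculation, going from the trimethylsilyl member to the 4-fluorophenyl member raises the barrier in electronic energy above the reactant at its lowest located minimum at ωB97M-V/def2-TZVP//B3LYP-D3(BJ)/def2-SVP in the gas phase by 3.4 kcal/mol, from 19.0 kcal/mol to 22.4 kcal/mol.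

Next, open up the two transition states. For the charges and the progress of the bonds, the charges are IAO charges and the bond orders are of Wiberg's kind, in the IAO basis, at B3LYP-D3(BJ)/def2-SVP. You begin at the changed carbon, with B6-C3, the bond that forms there. What does the calculation find for it? The two members are about the same in the B6-C3 distance, the charge on B6 and the charge on C5, all at the transition state. Then you pass to the other end of the unit, to B6-C5, the bond that breaks. How long is it? B6-C5 at the transition state of the 4-fluorophenyl member, 1.90 Å, is longer than that bond at the transition state of the trimethylsilyl member, 1.84 Å.

Now look inside each member. Which of its two boron-carbon bonds has come further? For the trimethylsilyl group, at the transition state of the trimethylsilyl member, B6-C3 is further along than B6-C5. For the 4-fluorophenyl group, at the transition state of the 4-fluorophenyl member, B6-C5 is less advanced than B6-C3. Where on the path do these saddle points stand? The transition state is central in both members.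

What charge sits on C3, the atom that carries the change? The charge on C3 at the transition state of the 4-fluorophenyl member, -0.19 e, is more positive than that at the transition state of the trimethylsilyl member, -0.47 e. And where do the two reactions end? The reaction energy in electronic energy between the reactant and the product, each at its lowest located minimum at ωB97M-V/def2-TZVP//B3LYP-D3(BJ)/def2-SVP in the gas phase for the trimethylsilyl member, -4.9 kcal/mol, is lower than that for the 4-fluorophenyl member, 4.4 kcal/mol.

Does the B6-C5 distance at the transition state go along with the barrier here?

In this pair the lower barrier in electronic energy above the reactant at its lowest located minimum at ωB97M-V/def2-TZVP//B3LYP-D3(BJ)/def2-SVP in the gas phase goes with the shorter B6-C5 distance at the transition state.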